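`CS[c:9]1o[cH:8][cH:7][cH:4]1.c1ccc([N:1]=[O:6])cc1`

Student: How much does the barrier of this step depend on the level of theory?

Tutor: The ring in which the bonds change has six atoms at the saddle point, C9, C4, C7, C8, O6 and N1, and it belongs to this reaction: `CS[c:9]1o[cH:8][cH:7][cH:4]1.c1ccc([N:1]=[O:6])cc1>>CS[C@@:9]12O[C@@H:8]([CH:7]=[CH:4]1)[O:6][N:1]2c1ccccc1`. Let us read the drawing slowly. On the furan, C9 carries the sulfur of the methylthio group and C8 carries a hydrogen, and both carbons are bonded to the ring oxygen. On the other partner, the phenyl group stands on N1, and N1 is doubly bonded to O6. C9 has to bond to N1 and C8 to O6, so two bonds form: C9-N1 and C8-O6. C9-C4 drops to a single bond. C7-C8 drops to a single bond. N1-O6 drops to a single bond. C4-C7 rises to a double bond. The ring oxygen of the furan ends up as a bridge between C9 and C8.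

As drawn, from left to right, this step is a hetero-Diels-Alder reaction of a diene with a heterodienophile.

The saddle point has the exo shape, with phenyl as the reference group. It and the minima on both sides were optimised at B3LYP-D3(BJ)/def2-SVP, and every other level below is a single point on those structures. That leaves three open questions for this one saddle point. Which way does each other level shift the barrier, and by how much? What is the barrier at each level? And where does the reaction energy stand at each of them?

For the energies, unless something else is named, an energy here is an electronic energy at B3LYP-D3(BJ)/def2-SVP in the gas phase and a barrier is counted from the separated molecules.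

Begin with the two levels that keep the functional of the optimisation and change the basis set. On the first of them, in electronic energy in the gas phase, the change from B3LYP-D3(BJ)/def2-SVP to B3LYP-D3(BJ)/6-31G(d)//B3LYP-D3(BJ)/def2-SVP moves the barrier, counted from the separated molecules, by 0.4 kcal/mol: the two values count as about the same. On the second, in electronic energy in the gas phase, the change from B3LYP-D3(BJ)/def2-SVP to B3LYP-D3(BJ)/def2-TZVP//B3LYP-D3(BJ)/def2-SVP raises the barrier, counted from the separated molecules, by 4.4 kcal/mol. Now take a different functional on the basis set of the optimisation: in electronic energy in the gas phase, the change from B3LYP-D3(BJ)/def2-SVP to PBE0-D3(BJ)/def2-SVP//B3LYP-D3(BJ)/def2-SVP lowers the barrier, counted from the separated molecules, by 1.7 kcal/mol. Finally, take a level that differs in functional and in basis set: in electronic energy in the gas phase, the change from B3LYP-D3(BJ)/def2-SVP to ωB97M-V/def2-TZVP//B3LYP-D3(BJ)/def2-SVP raises the barrier, counted from the separated molecules, by 7.8 kcal/mol.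

With the shifts in hand, what are the barriers themselves? With the saddle point and the minima on both sides kept as optimised at B3LYP-D3(BJ)/def2-SVP, the barrier in electronic energy above the separated molecules in the gas phase comes to 12.5 kcal/mol at B3LYP-D3(BJ)/def2-SVP, 12.9 kcal/mol at B3LYP-D3(BJ)/6-31G(d), 16.9 kcal/mol at B3LYP-D3(BJ)/def2-TZVP, 10.8 kcal/mol at PBE0-D3(BJ)/def2-SVP and 20.3 kcal/mol at ωB97M-V/def2-TZVP.

Now the reaction energies, in the same order of levels. From the two separated molecules to the bridged product, the calculation gives a -3.3 kcal/mol reaction energy at B3LYP-D3(BJ)/def2-SVP in the gas phase, in electronic energy, between the separate, relaxed molecules of the two sides. Next comes a -2.7 kcal/mol reaction energy at B3LYP-D3(BJ)/6-31G(d)//B3LYP-D3(BJ)/def2-SVP in the gas phase, in electronic energy, between the separate, relaxed molecules of the two sides. Beside it stands a 2.9 kcal/mol reaction energy at B3LYP-D3(BJ)/def2-TZVP//B3LYP-D3(BJ)/def2-SVP in the gas phase, in electronic energy, between the separate, relaxed molecules of the two sides. With a different functional, there is a -10.3 kcal/mol reaction energy at PBE0-D3(BJ)/def2-SVP//B3LYP-D3(BJ)/def2-SVP in the gas phase, in electronic energy, between the separate, relaxed molecules of the two sides. The final value is a -6.0 kcal/mol reaction energy at ωB97M-V/def2-TZVP//B3LYP-D3(BJ)/def2-SVP in the gas phase, in electronic energy, between the separate, relaxed molecules of the two sides.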